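`Br[c:9]1o[cH:2][cH:3][cH:8]1.Fc1cc(F)cc([CH:6]=[O:7])c1`

In the furan ring of the first reactant, C9 carries the bromine and is bonded to the ring oxygen; C2, on the other side of that oxygen, carries hydrogen, and C3 and C8 lie between them. In the second reactant, C6 is the aldehyde carbon: it bears one hydrogen and a phenyl ring with two fluorine atoms, and it is double-bonded to O7. The reaction as drawn is `Br[c:9]1o[cH:2][cH:3][cH:8]1.Fc1cc(F)cc([CH:6]=[O:7])c1>>Fc1cc(F)cc([C@H:6]2[C@H:2]3O[C@:9](Br)([CH:8]=[CH:3]3)[O:7]2)c1`. As drawn, from left to right, this step is a hetero-Diels-Alder reaction of a diene with a heterodienophile. Two bonds form, C2-C6 and C9-O7, and the former furan oxygen bridges C2 and C9 in the product. C9 keeps its bromine and now holds two oxygens. In the drawing, C6-O7 drops to a single bond, C2-C3 and C8-C9 drop to single bonds, and C3-C8 rises to a double bond. The saddle point and the minima on both sides were optimised at B3LYP-D3(BJ)/def2-SVP. At the saddle point the reacting atoms form a ring of six atoms, and its shape is exo. How high does this saddle point lie above the two molecules? On which side of zero does the reaction energy fall? How far do these numbers differ from one level to the next?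

Unless the sentence names something else, read every energy as electronic energy at B3LYP-D3(BJ)/def2-SVP in the gas phase and every barrier as measured from the separated molecules. The climb to the saddle point comes out as a barrier that comes to 23.5 kcal/mol in electronic energy above the separated molecules at B3LYP-D3(BJ)/def2-SVP in the gas phase. The step as a whole has a 7.3 kcal/mol reaction energy in electronic energy between the separate, relaxed molecules of the two sides at B3LYP-D3(BJ)/def2-SVP in the gas phase.

The next level changes the basis set alone. A single point on the same structures yields a barrier that comes to 26.5 kcal/mol in electronic energy above the separated molecules at B3LYP-D3(BJ)/def2-TZVP//B3LYP-D3(BJ)/def2-SVP in the gas phase. Against the geometry's own level, going from B3LYP-D3(BJ)/def2-SVP to B3LYP-D3(BJ)/def2-TZVP//B3LYP-D3(BJ)/def2-SVP, in electronic energy in the gas phase, raises the barrier, counted from the separated molecules, by 3.0 kcal/mol. For the two sides the calculation finds an 11.0 kcal/mol reaction energy in electronic energy between the separate, relaxed molecules of the two sides at B3LYP-D3(BJ)/def2-TZVP//B3LYP-D3(BJ)/def2-SVP in the gas phase.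

The level after that keeps this basis set and changes the functional. Its single point yields a barrier that comes to 23.6 kcal/mol in electronic energy above the separated molecules at ωB97M-V/def2-TZVP//B3LYP-D3(BJ)/def2-SVP in the gas phase. Set beside the starting level, going from B3LYP-D3(BJ)/def2-SVP to ωB97M-V/def2-TZVP//B3LYP-D3(BJ)/def2-SVP, in electronic energy in the gas phase, moves the barrier, counted from the separated molecules, by 0.1 kcal/mol: the two values count as about the same. The step as a whole then has a 1.1 kcal/mol reaction energy in electronic energy between the separate, relaxed molecules of the two sides at ωB97M-V/def2-TZVP//B3LYP-D3(BJ)/def2-SVP in the gas phase.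

The remaining level changes both functional and basis set. Here the saddle point stands at a barrier that comes to 22.2 kcal/mol in electronic energy above the separated molecules at M06-2X/6-31G(d)//B3LYP-D3(BJ)/def2-SVP in the gas phase. In this case, going from B3LYP-D3(BJ)/def2-SVP to M06-2X/6-31G(d)//B3LYP-D3(BJ)/def2-SVP, in electronic energy in the gas phase, lowers the barrier, counted from the separated molecules, by 1.3 kcal/mol. The two sides are separated by a -0.8 kcal/mol reaction energy in electronic energy between the separate, relaxed molecules of the two sides at M06-2X/6-31G(d)//B3LYP-D3(BJ)/def2-SVP in the gas phase.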